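Which bonds have to be made and which broken, atom label by atom label, can be read from `[O:7]=[CH2:2].C=[C:9](ON)[O:3]C>>C=[C:9](ON)[O:7][CH2:2][O:3]C`. What changes in this step is this: two carbon-oxygen bonds form, a carbon-oxygen bond breaks and a carbon-oxygen double bond becomes a single bond; the class of this step holds steps that start from two molecules, taken from a public data set and computed anew, that share one pattern of such changes with it. In the steps of one class the same bonds change and the same ones share an atom; the members have at most 10 non-hydrogen atoms.

On the left stands formaldehyde, `[CH2:2]=[O:7]`, whose carbon C2 carries two hydrogens and is joined by a double bond to O7. Its partner, `C=[C:9]([O:3]C)ON`, is built around C9. That carbon holds a terminal methylene group through a double bond and has two oxygens on single bonds. One of these is O3, which carries a methyl group. The other has no label and carries an amino group through an oxygen-nitrogen bond. The work of the step is a swap of oxygens between the two carbons, and it starts from two separate molecules and ends in one, with no atom lost. C2-O3 forms, joining the formaldehyde carbon to the oxygen that bears the methyl group. C9-O7 forms, joining the formaldehyde oxygen to the carbon that bears the methylene group. C9-O3 breaks, and C2-O7 drops to a single bond. At the saddle point the reacting atoms C2, O3, C9 and O7 form a ring of four atoms. In the product, `C=[C:9](ON)[O:7][CH2:2][O:3]C`, C2 is a methylene carbon between O7 and O3, and C9 bears O7 in place of O3.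

Counted from the separated molecules: electronic energies, gas phase, geometries from B3LYP-D3(BJ)/def2-SVP throughout. This step's barrier is 52.0 kcal/mol at B3LYP/def2-SVP and 47.7 kcal/mol at B3LYP-D3(BJ)/def2-SVP: it moves by -4.3 kcal/mol. The 102 steps of its class computed alike show -4.5 kcal/mol in the median for that change, eight of ten between -6.0 kcal/mol and -3.7 kcal/mol: this step lies inside that span. What carries over to a next step computed alike is the barrier at B3LYP/def2-SVP plus the class's median, with an allowance of 1.5 kcal/mol, as an estimate of the barrier at B3LYP-D3(BJ)/def2-SVP: the sum lay that near in eight of ten or more of the steps counted. 4.3 kcal/mol is this step's miss with nothing added, 0.2 kcal/mol its miss with the median added (52.0 kcal/mol gives 47.5 kcal/mol, against 47.7 kcal/mol at B3LYP-D3(BJ)/def2-SVP); the second is within the allowance. This step is itself among the 102 steps counted.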